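A: Start with the reaction as drawn: `N#Cc1cccc([C:8]2=[CH:2][CH2:5][S:6](=O)(=O)[CH2:1]2)c1>>N#Cc1cccc([C:8]([CH:2]=[CH2:5])=[CH2:1])c1.O=[S:6]=O`. The five-membered ring of the reactant holds four carbons and one sulfur, S6, and S6 carries two oxygens. C8 bears the aryl ring, whose cyano group stands meta to the aryl carbon joined to C8. C8 has a double bond to C2 and a single bond to C1.

B: Which carbons does S6 hold, and what stands next to them?

A: S6 holds C1 and C5, both methylene carbons. C1 is bonded to C8, the carbon with the aryl ring. C5 is bonded to C2, which carries one hydrogen.

B: So the two bonds to S6 differ as drawn: C1 neighbours the aryl-bearing carbon, and C5 does not. What do the products demand of them?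

A: Both go. C5-S6 breaks and C1-S6 breaks, in the same step, and S6 leaves with its two oxygens as `O=S=O`.

B: And the four carbons left behind?

A: They end as the open chain of `[CH2:5]=[CH:2][C:8](=[CH2:1])c1cccc(C#N)c1`. C5-C2 rises to a double bond, C8-C1 rises to a double bond, and C2-C8 drops to a single bond. C1 and C5 become the two methylene ends of the diene, while C8 and C2 are its inner carbons.

B: Does anything change at the aryl ring or the cyano group?

A: Neither takes part in a bond change. The aryl ring stays on C8, and the cyano group stays on the aryl ring, on both sides of the arrow.

B: How high is the saddle point of this step?

A: No structure was relaxed in a solvent: each number there rests on single points at the gas-phase geometries and is set against the gas phase; energies are electronic, at B3LYP-D3(BJ)/def2-SVP, the barrier counted from the minimum at the reactant end of the path; 0.5 kcal/mol or less counts as about the same.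

B: The step in question takes S6 out of the ring.

A: The calculation finds a barrier of 19.9 kcal/mol in the gas phase.

B: The cyano group lies outside the five-membered ring, on the aryl ring.

A: With the conductor-like model, acetonitrile raises the barrier by 2.0 kcal/mol; toluene raises it by 1.1 kcal/mol.

B: With SMD, acetonitrile raises the barrier by 2.3 kcal/mol; toluene raises it by 1.2 kcal/mol.

A: Which of the two continuum models is used, the conductor-like one or SMD, moves the barrier by no more than 0.5 kcal/mol for either solvent.

B: By charge is meant the IAO charge.

A: The labelled atoms as drawn are the ring carbons C1, C2, C5 and C8 and the sulfur S6, where C5-S6 and C1-S6 break, C5-C2 and C8-C1 rise to double bonds, and C2-C8 drops to a single bond.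

B: The labelled atoms bear 0.60 e less charge, whatever its sign, at the transition state than at the reactant end of the path.

A: Of every 100 steps computed alike whose labelled atoms bear over 0.10 e less charge, signs aside, at the transition state, acetonitrile in the conductor-like model lowers the barrier in 31, leaves it about the same in 36 and raises it in 33: this step is one of the 33 with the higher barrier; in SMD acetonitrile raises this step's barrier. With the geometries unchanged, a better level, ωB97M-V/def2-TZVP, gives this step a gas-phase barrier of 33.2 kcal/mol.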